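`COC(=O)O[C:4]1=[C:5](C(F)(F)F)[CH2:8][N:2]=[N:6][CH2:7]1>>COC(=O)O[C:4]([C:5](C(F)(F)F)=[CH2:8])=[CH2:7].[N:2]#[N:6]`

`CC(C)[C:4]1=[C:5](C(F)(F)F)[CH2:8][N:2]=[N:6][CH2:7]1>>CC(C)[C:4]([C:5](C(F)(F)F)=[CH2:8])=[CH2:7].[N:2]#[N:6]`

The two reactions shown share their class: either one, taken from left to right as drawn, is a retro-Diels-Alder loss of dinitrogen from a 3,6-dihydropyridazine to a diene.

Both reactions share one frame: the left-hand side is a single six-membered ring with two neighbouring nitrogen atoms and a trifluoromethyl group. In ring order the atoms run C4, C5, C8, N2, N6, C7, and the trifluoromethyl group stands on C5. The right-hand side holds two molecules in each case: dinitrogen, made up of N2 and N6, and an open-chain diene with the carbon sequence C7, C4, C5, C8. The C8-N2 and C7-N6 bonds are gone on the right-hand side, and no ring remains there. C8-C5 rises to a double bond, and C4-C7 rises to a double bond. N6-N2 rises to a triple bond, and C5-C4 drops to a single bond.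

The two reactions differ in the group on C4. In the methoxycarbonyloxy member, C4 bears an oxygen atom, and that oxygen carries a carbonyl carbon with a methoxy group. In the isopropyl member, C4 bears a carbon atom with two methyl groups. On the left-hand side, C4 is a ring carbon with its double bond to C5; on the right-hand side, it is an inner carbon of the diene with its double bond to C7. The changed group therefore sits on an atom whose bonds change, on both sides. C7, whose bond to N6 is gone, is next to C4, and C8, whose bond to N2 is gone, lies two bonds from C4 through C5.

The same structures, those optimised in the gas phase, are used in both media; for both members the reaction energy is taken between the separate, relaxed molecules of the two sides, right-hand side less left-hand side; two reaction energies within 1.0 kcal/mol of each other are too close to call; otherwise the more negative one is named as the lower; neither the kind of energy nor the level changes: each number is an electronic reaction energy at B3LYP-D3(BJ)/def2-SVP. Taken in the gas phase, the reaction energy is -31.0 kcal/mol in the methoxycarbonyloxy member's case and -27.9 kcal/mol in the isopropyl member's, so that the methoxycarbonyloxy member lies 3.1 kcal/mol lower. In a conductor-like polarizable continuum model of acetonitrile, -26.5 kcal/mol is computed as the reaction energy of the methoxycarbonyloxy member, -23.9 kcal/mol as that of the isopropyl member, so that the methoxycarbonyloxy member lies 2.6 kcal/mol lower. On paper, the isopropyl member's reaction forwards and the methoxycarbonyloxy member's backwards add up to an exchange, whose energy is the isopropyl member's reaction energy less the methoxycarbonyloxy member's. The shifts from the gas phase to the conductor-like model of acetonitrile are +4.5 kcal/mol (the methoxycarbonyloxy member) and +4.0 kcal/mol (the isopropyl member); that takes the difference from +3.1 kcal/mol to +2.6 kcal/mol: a change of 0.5 kcal/mol. For this class the count runs over 315 pairs, which draw on 253 reactions: signs aside, the median is 3.2 kcal/mol for a reaction energy's shift and 0.4 kcal/mol for a difference's change, and 0.8 kcal/mol bounds the change in eight pairs out of ten; a lower member can be named in the gas phase in 240 pairs: in the conductor-like model of acetonitrile the same member is lower in 221, the other in 1, and the call is too close in 18; the pairs counted for the class include this pair. If a further pair from the class is to be judged, the difference in the gas phase is kept as the estimate in the conductor-like model of acetonitrile, with 0.8 kcal/mol either way covering eight cases out of ten; in 221 of the 240 ranked pairs the lower member stays the same; single reaction energies are shifted at least twice as much, 3.2 kcal/mol against 0.4 kcal/mol in the median; agreement between the two settings is counted; the accuracy of the continuum model is a separate matter. Held against that rule, this pair's difference changes by 0.5 kcal/mol, within the rule's 0.8 kcal/mol; the ranking is the same both times: the methoxycarbonyloxy member lies lower in the gas phase and in the conductor-like model of acetonitrile.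

How often such an estimate holds was counted on some computed cases of the class; for further cases it may hold less often.

The gas-phase reaction energies are better taken from ωB97M-V/def2-TZVP, which on the same geometries gives -35.5 kcal/mol for the methoxycarbonyloxy member and -34.4 kcal/mol for the isopropyl member. In acetonitrile, by the same solvent shifts as above, they become -31.0 kcal/mol for the methoxycarbonyloxy member and -30.4 kcal/mol for the isopropyl member, so there the two reaction energies are too close to rank.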